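Notes to self on this one. The forecaster could see the structures and the bonds that change, and it could see no number from the calculation.

The step as drawn: `CC(C)Cc1c[c:3](c(c([nH]1)=O)Cc1ccccc1)[O-:8].[CH3:1][Br:4]>>C(c1[c:3]([O:8][CH3:1])cc([nH]c1=O)CC(C)C)c1ccccc1.[Br-:4]`.

The change drawn is a displacement of halide from an alkyl halide by an aryloxide.

Reading the structures: the substrate is a six-membered ring holding one nitrogen, and that nitrogen bears a hydrogen. C3 is a ring carbon carrying O8, and O8 bears the formal negative charge. The neighbouring ring carbon carries a benzyl group. In the bromomethane, C1 is bonded to Br4. In the product, O8 is bonded to C1 and Br4 is bromide. So O8-C1 forms and C1-Br4 breaks.

The forecaster pictured O8 as a delocalised oxygen anion, with its charge spread through the ring into the lactam carbonyl. It reasoned that this anion should be weak and stabilised, comparable to or softer than a phenoxide. That should raise the barrier above that of a simple alkoxide. The forecaster expected an exothermic step with only a moderate driving force. The forecaster expected the benzyl group to cost little because the small methyl electrophile could come in from the open side. It reasoned that ordering the two partners at the saddle point should add some free energy to the electronic barrier.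

For the geometry, the forecaster reasoned that a delocalised oxygen would bind reluctantly, so O8-C1 should be long at the transition state. It reasoned that an exothermic step should have a slightly early transition state, with C1-Br4 stretched. The forecaster concluded with a figure for the barrier and a length for each of the two bonds.

Now the calculation.

The origin of both energies and geometries is OrbMol v2 (a neural network potential).

Gas-phase free energy (1 atm, 298 K, low modes treated after Grimme) is meant, counted from the complex of the two partners, save where noted.

For this step the computation finds a barrier of 16.8 kcal/mol. The blind forecast of 13.0 kcal/mol for the barrier turned out 3.8 kcal/mol too low. One starting conformer underlies the barrier.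

Next the bonds. The charges and the Wiberg bond orders are from GFN2-xTB. The saddle point carries an O8-C1 bond order of 0.35 at the saddle, beside a C1-Br4 bond order of 0.56 and a C3-O8 bond order of 1.35.

Now the lengths. For the new bond, the optimised structures have an O8-C1 distance of 1.43 Å in the path's last minimum and an O8-C1 distance of 2.01 Å in the transition structure. The forecast of 2.00 Å for O8-C1 proved 0.01 Å too short.

The bond that breaks comes with a C1-Br4 separation of 1.95 Å at the path's start and a C1-Br4 distance of 2.36 Å in the transition structure. The forecast of 2.32 Å for C1-Br4 proved 0.04 Å too short. The potential was built to copy ωB97M-V/def2-TZVPD.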